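Take this step and read the groups on its reacting atoms straight off the drawing: `[H]/N=[C:7]1/C[CH:2]1[O:1][C:8](=O)O>>[H]/N=[C:7](/C[CH:2]=[O:1])[C:8](=O)O`. The steps classed with this one are steps that start from one molecule, taken from two public data sets and computed anew; they share one pattern of bonds with it: a carbon-carbon bond forms, a carbon-carbon bond breaks, a carbon-oxygen bond breaks and a carbon-oxygen single bond becomes a double bond. For the class it counts which bonds change and which of them share an atom, nothing else in the molecule; no member has more than 10 non-hydrogen atoms.

What is the reactant? You have a three-membered carbon ring made of C7, C2 and a methylene carbon. C7 carries a double bond to nitrogen, and that nitrogen bears one hydrogen. C2 carries one hydrogen and the oxygen O1. Where does O1 lead? To C8, which bears a carbonyl oxygen and a hydroxyl group. In the reactant you reach C8 from C7 only through C2 and O1.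

Which bonds change? C8-C7 forms and C7-C2 breaks, so the three-membered ring opens. C8-O1 breaks, and C2-O1 rises to a double bond. At the saddle point the reacting atoms C7, C2, O1 and C8 form a ring of four atoms. And what do you get? An open chain: C7 now bears the carboxylic acid group built on C8, and C2 is an aldehyde carbon, joined to C7 through the methylene carbon.

Both barriers are electronic energies in the gas phase, counted from the minimum at the reactant end of the path, on geometries from B3LYP-D3(BJ)/def2-SVP. This step's barrier is 72.4 kcal/mol at B3LYP/def2-SVP and 71.2 kcal/mol at B3LYP-D3(BJ)/def2-SVP: it moves by -1.2 kcal/mol. For that change the class's median is -1.2 kcal/mol over 107 steps computed alike; eight of ten lie between -2.2 kcal/mol and -0.3 kcal/mol; this step lies inside that span. For a next step of this class computed alike, add the class's median to its barrier at B3LYP/def2-SVP and allow 1.0 kcal/mol either way for the barrier at B3LYP-D3(BJ)/def2-SVP: of the steps counted, eight of ten or more bear that out. This step's own barriers, 72.4 kcal/mol at B3LYP/def2-SVP and 71.2 kcal/mol at B3LYP-D3(BJ)/def2-SVP, differ by 1.2 kcal/mol; the class's median added gives a sum of 71.2 kcal/mol, 0.0 kcal/mol away: within the allowance. The 107 steps counted include this step.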